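The tetrazole `C[c:7]1[n:3][n:4][n:8](-c2cccc(C3CC3)c2)[n:2]1` is a five-membered ring of one carbon and four nitrogen atoms. C7 carries a methyl group, N8 carries a phenyl ring with a cyclopropyl group at its meta position, and N2 lies between C7 and N8. The step as drawn is `C[c:7]1[n:3][n:4][n:8](-c2cccc(C3CC3)c2)[n:2]1>>C[C:7]#[N+:2][N-:8]c1cccc(C2CC2)c1.[N:3]#[N:4]`. As drawn, from left to right, this step is a loss of dinitrogen from a 2,5-disubstituted tetrazole to a nitrile imine. C7-N3 and N8-N4 break, and N3 and N4 leave as `N#N`. The drawn partner `C[C:7]#[N+:2][N-:8]c1cccc(C2CC2)c1` has a triple bond between C7 and N2, a formal positive charge on N2 and a formal negative charge on N8.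

From the structures one would expect the ring to give up its cyclic stabilisation on the way to the saddle point. Two ring bonds should be partly broken there while the dinitrogen unit should still lack its full triple-bond strength. The forecaster reasoned that the aryl group on N8 would spread the negative charge there and ease both the barrier and the reaction energy. The forecaster judged that the products should lie uphill of the tetrazole because the high energy of the dipole and the lost ring stabilisation would outweigh the stability of dinitrogen.

Unless something else is named, an energy here is an electronic energy at ωB97M-V/def2-TZVP on geometries from B3LYP-D3(BJ)/def2-SVP in the gas phase, and a barrier is counted from the minimum at the reactant end of the path. For the saddle point itself, the calculation finds a 47.2 kcal/mol barrier in electronic energy above the minimum at the reactant end of the path at ωB97M-V/def2-TZVP//B3LYP-D3(BJ)/def2-SVP in the gas phase. On the height of that point, the blind forecast of 40.0 kcal/mol for the barrier in electronic energy above the minimum at the reactant end of the path at ωB97M-V/def2-TZVP//B3LYP-D3(BJ)/def2-SVP in the gas phase came out 7.2 kcal/mol too low.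

The kinds of energy can now be taken in turn. Zero-point energy comes first, with a 43.6 kcal/mol barrier in electronic energy with zero-point energy above the minimum at the reactant end of the path at ωB97M-V/def2-TZVP//B3LYP-D3(BJ)/def2-SVP in the gas phase. Going from electronic energy to electronic energy with zero-point energy at B3LYP-D3(BJ)/def2-SVP in the gas phase lowers the barrier, counted from the minimum at the reactant end of the path, by 3.6 kcal/mol. Enthalpy brings a 44.2 kcal/mol barrier in enthalpy above the minimum at the reactant end of the path at ωB97M-V/def2-TZVP//B3LYP-D3(BJ)/def2-SVP in the gas phase. Going from electronic energy to enthalpy at B3LYP-D3(BJ)/def2-SVP in the gas phase lowers the barrier, counted from the minimum at the reactant end of the path, by 3.0 kcal/mol. Free energy in the harmonic treatment comes to a 42.7 kcal/mol barrier in free energy (harmonic, 1 atm) above the minimum at the reactant end of the path at ωB97M-V/def2-TZVP//B3LYP-D3(BJ)/def2-SVP in the gas phase. The treatment of low modes after Grimme gives each vibration an entropy between that of a harmonic oscillator and that of a free rotor, the softer the vibration, the closer to the rotor, while zero-point energy and enthalpy stay harmonic. This treatment yields a 42.9 kcal/mol barrier in free energy (low modes after Grimme, 1 atm) above the minimum at the reactant end of the path at ωB97M-V/def2-TZVP//B3LYP-D3(BJ)/def2-SVP in the gas phase. The other standard state gives a 42.7 kcal/mol barrier in free energy (harmonic, 1 M) above the minimum at the reactant end of the path at ωB97M-V/def2-TZVP//B3LYP-D3(BJ)/def2-SVP in the gas phase. With the low modes treated after Grimme, that standard state gives a 42.9 kcal/mol barrier in free energy (low modes after Grimme, 1 M) above the minimum at the reactant end of the path at ωB97M-V/def2-TZVP//B3LYP-D3(BJ)/def2-SVP in the gas phase.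

The same geometries can also be taken to other levels. With the saddle point and the minima on both sides kept as optimised at B3LYP-D3(BJ)/def2-SVP, the barrier in electronic energy above the minimum at the reactant end of the path in the gas phase comes to 39.7 kcal/mol at B3LYP-D3(BJ)/def2-SVP, 38.9 kcal/mol at B3LYP/6-31G(d), 39.1 kcal/mol at B3LYP-D3(BJ)/6-31G(d) and 47.2 kcal/mol at ωB97M-V/def2-TZVP. Two of these values can be set against the level of the geometries. Going from B3LYP-D3(BJ)/def2-SVP to B3LYP/6-31G(d)//B3LYP-D3(BJ)/def2-SVP, in electronic energy in the gas phase, moves the barrier, counted from the minimum at the reactant end of the path, by 0.8 kcal/mol, which counts as about the same. Going from B3LYP-D3(BJ)/def2-SVP to B3LYP-D3(BJ)/6-31G(d)//B3LYP-D3(BJ)/def2-SVP, in electronic energy in the gas phase, moves the barrier, counted from the minimum at the reactant end of the path, by 0.6 kcal/mol, which counts as about the same.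

The step ends with a reaction energy in electronic energy between the minima at the two ends of the path at B3LYP-D3(BJ)/def2-SVP in the gas phase that comes to 19.1 kcal/mol. The calculation also arrives at a reaction energy in electronic energy between the minima at the two ends of the path at ωB97M-V/def2-TZVP//B3LYP-D3(BJ)/def2-SVP in the gas phase that comes to 20.9 kcal/mol. The blind forecast of 18.0 kcal/mol for the reaction energy in electronic energy between the minima at the two ends of the path at ωB97M-V/def2-TZVP//B3LYP-D3(BJ)/def2-SVP in the gas phase came out 2.9 kcal/mol too low.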